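`Cc1cccc([C:1]#[N+:3][S-:9])c1.OC[C:7]#[CH:2]`

Read as drawn, the two reactions share everything except one group. The common partner, `Cc1cccc([C:1]#[N+:3][S-:9])c1`, is a chain C1-N3-S9 with an aryl ring on C1, a formal positive charge on N3 and a formal negative charge on S9. It meets a terminal alkyne in which C2 carries a hydrogen and C7 carries the group that varies: a hydroxymethyl group in `[CH:2]#[C:7]CO` and a methyl group in `[CH:2]#[C:7]C`. Two bonds form, C1-C7 and S9-C2, while N3 stays between C1 and S9. The drawn products, `Cc1cccc(-c2nscc2CO)c1` and `Cc1cccc(-c2nscc2C)c1`, each hold a five-membered ring of three carbons, one nitrogen and one sulfur.

The varied group is attached directly to C7, an atom that gains a bond. The oxygen of the hydroxymethyl group stands one carbon away from C7, and the methyl group carries no oxygen at that place. What does this one change do to the barrier? Does it touch only the new bond at C7, or also the one at the other end of the alkyne? And where does each reaction end?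

Barriers are counted from the separated molecules; unless something else is named they are given in electronic energy, in the gas phase, at ωB97M-V/def2-TZVP//B3LYP-D3(BJ)/def2-SVP. In the calculation, from the methyl member to the hydroxymethyl member the barrier in electronic energy above the separated molecules at ωB97M-V/def2-TZVP//B3LYP-D3(BJ)/def2-SVP in the gas phase goes down by 2.9 kcal/mol, from 13.6 kcal/mol to 10.7 kcal/mol.

The transition states come next, and by bond order is meant the Wiberg bond order in the IAO basis, at B3LYP-D3(BJ)/def2-SVP. Two forming bonds need attention there: C1-C7, at the atom that carries the group, and then S9-C2, at the terminal carbon. As for the position on the path, the transition state is early in both members. Set side by side, the two members are about the same in the C1-C7 distance, the S9-C2 distance, the share of its change in bond order that C1-C7 has made and the share of its change in bond order that S9-C2 has made, all at the transition state.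

How do the two new bonds stand against each other within each member? S9-C2 and C1-C7 are about equally far along at the transition state of the hydroxymethyl member, and at the transition state of the methyl member, S9-C2 and C1-C7 are about equally far along.

Where, then, does each reaction end? The reaction energy in electronic energy between the separate, relaxed molecules of the two sides at ωB97M-V/def2-TZVP//B3LYP-D3(BJ)/def2-SVP in the gas phase for the methyl member, -83.1 kcal/mol, is higher than that for the hydroxymethyl member, -86.7 kcal/mol.

Returning to the barrier, the barrier in electronic energy above the separated molecules at B3LYP-D3(BJ)/def2-SVP in the gas phase for the methyl member, 10.1 kcal/mol, is higher than that for the hydroxymethyl member, 7.1 kcal/mol.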